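Start with the groups that sit on the reacting atoms in `C1CO[B:2]([CH2:8][CH:3]=[CH2:9])O1.CC[CH:4]=[O:5]>>CC[C@H:4]([CH2:9][CH:3]=[CH2:8])[O:5][B:2]1OCCO1`. As drawn, from left to right, this step is an allylboration of an aldehyde. What do you see on the boron side? B2 stands in a five-membered ring: it carries two ring oxygens, and a two-carbon bridge links those oxygens to each other. Its third substituent is the allyl group, attached through the methylene carbon C8. From C8 the chain runs to C3, which bears one hydrogen, and C3 is doubly bonded to the terminal methylene carbon C9. And the other molecule? It is the aldehyde, with C4 doubly bonded to O5; C4 also bears one hydrogen and an ethyl group.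

Now, which bonds change? Two bonds form. C9-C4 forms, joining the terminal carbon of the allyl group to the aldehyde carbon. B2-O5 forms, joining boron to the aldehyde oxygen. One bond breaks: C8-B2 is lost, and the allyl group parts from boron. Look closely at which end is which: C8 is the carbon that parts from boron, and C9 is the carbon that bonds to C4. Three further bonds change their order. C3-C8 rises to a double bond, C9-C3 drops to a single bond, and O5-C4 drops to a single bond. At the saddle point, the reacting atoms B2, C8, C3, C9, C4 and O5 form a ring of six atoms, in the shape of a boat. What is new in the product? C4 now bears O5 and C9 beside its hydrogen and ethyl group, O5 links C4 to boron, and the alkene is now terminal at C8. Both barriers are electronic energies in the gas phase, counted from the separated molecules, on geometries from B3LYP-D3(BJ)/def2-SVP. +2.3 kcal/mol: by so much this step's barrier moves from M06-2X/def2-TZVP, 9.7 kcal/mol, to ωB97M-V/def2-TZVP, 12.0 kcal/mol. The class's own record, 70 steps computed alike: a median move of +2.2 kcal/mol, eight of ten from +1.6 kcal/mol to +2.9 kcal/mol: this step lies inside that span. What to allow for on a next step of this class computed alike: 0.7 kcal/mol around the barrier at M06-2X/def2-TZVP with the class's median added, as in eight of ten or more of these steps. On this step itself 9.7 kcal/mol with the median added gives 11.9 kcal/mol, 0.1 kcal/mol from the 12.0 kcal/mol at ωB97M-V/def2-TZVP: within that allowance; without the median added the miss is 2.3 kcal/mol; this step is itself among the 70 steps counted.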